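`C[C:3]([O:6][CH2:5][CH:9]=[CH2:4])=[CH2:2]`

Six atoms make up the ring in which the bonds change: C2, C3, O6, C5, C9 and C4, in that sequence around the ring, which has a boat shape at the saddle point. In the reactant, `C=CCOC(=C)C`, labelled `C[C:3]([O:6][CH2:5][CH:9]=[CH2:4])=[CH2:2]`, these atoms form an open chain of six, with the methylene carbons C2 and C4 at its two ends. C3 is doubly bonded to C2, and it also bears O6 and a methyl group. O6 links C3 to C5, a methylene carbon. C5 is bonded to C9, which carries one hydrogen and is doubly bonded to C4. The methyl group on C3 is the one substituent on the six reacting atoms; the remaining positions on C2, C5, C9 and C4 carry hydrogen.

In this one step, C2-C4 forms, O6-C5 breaks, C3-O6 rises to a double bond, C5-C9 rises to a double bond, C2-C3 drops to a single bond, and C9-C4 drops to a single bond. No hydrogen changes its carbon, and reactant and product are isomers.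

The product, `C=CCCC(C)=O`, labelled `C[C:3](=[O:6])[CH2:2][CH2:4][CH:9]=[CH2:5]`, is an open-chain ketone that carries a terminal alkene. C3 is now the carbonyl carbon and O6 the carbonyl oxygen. The methyl group remains on C3, which makes the product a methyl ketone. The two former chain ends, C2 and C4, are now neighbouring methylene carbons in the interior of the carbon chain. C9 keeps its one hydrogen, and C5 is now the terminal methylene carbon of the alkene. The carbon chain of the product runs from the methyl group through C3, C2, C4 and C9 to C5.

For this reaction's class there is a card, counted over 45 reactions that we computed ourselves; as drawn, each is a Claisen-type [3,3]-sigmatropic rearrangement of an allyl vinyl or allyl aryl ether, sulfide or amine, and each has a path that joins its two ends; all of them are computed here along the path that passes through a boat-shaped saddle point, and start from an allyl vinyl ether with at most one group, at position 2. The level is ωB97M-V/def2-TZVP//B3LYP-D3(BJ)/def2-SVP in the gas phase, the energies are electronic, and a barrier counts from the minimum at the reactant end of the path. The card's median barrier is 33.2 kcal/mol, and eight of ten of its barriers lie between 26.7 kcal/mol and 35.8 kcal/mol. How far such an estimate carries, the members show: left out in turn and given the median of the others, they are missed by 2.0 kcal/mol on the mean; for 62% of them the estimate lies within two kcal/mol. Left out in its turn, this reaction is given 33.1 kcal/mol. The barrier from the calculation itself is 35.4 kcal/mol. Against the card's middle eight tenths this barrier lies inside the span. The estimate missed by 2.3 kcal/mol, too low; that is about as large as the card's mean error of 2.0 kcal/mol. At the saddle point, for C2-C4 the card's middle eight tenths run from 2.39 Å to 2.53 Å, the card's estimate is 2.40 Å, the calculated length 2.40 Å; for O6-C5 the card's middle eight tenths run from 1.92 Å to 1.97 Å, the card's estimate is 1.94 Å, the calculated length 1.94 Å. As judged by how far its bonds have changed, the saddle point is central.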